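`CC(=O)N(C)[C:1](=[CH2:2])[N-:6][N+:3]#[C:7]c1ccccc1>>CC(=O)N(C)[C:1]1=[N:6][N:3]=[C:7](c2ccccc2)[CH2:2]1`

`c1ccc([C:7]#[N+:3][N-:6][C:1](c2cccnc2)=[CH2:2])cc1>>c1ccc([C:7]2=[N:3][N:6]=[C:1](c3cccnc3)[CH2:2]2)cc1`

One class holds both reactions shown: taken from left to right as drawn, either one is a 1,5-electrocyclisation of an N-vinyl nitrile imine.

One group separates the two reactions: the acetyl(methyl)amino member carries an acetyl(methyl)amino group on C1, and the 3-pyridyl member carries a 3-pyridyl group on that same carbon. On the left-hand side of each reaction stands an open chain: the methylene carbon C2 is double-bonded to C1, C1 is bonded to N6, N6 to N3, and N3 is triple-bonded to C7, which bears a phenyl ring. N3 carries a formal positive charge and N6 a formal negative one. On the right-hand side stands a five-membered ring of C1, N6, N3, C7 and C2, with no formal charges.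

The new bond is C7-C2, and it closes the ring. N6-C1 rises to a double bond. C1-C2 drops to a single bond. C7-N3 is a triple bond on the left-hand side and a double bond on the right-hand side. Every connection of the left-hand side is still there on the right-hand side.

In the acetyl(methyl)amino member, the group is joined to C1 through its amide nitrogen, which also bears a methyl group and an acetyl group. In the 3-pyridyl member, it is joined to C1 through a ring carbon, with one further ring carbon between that carbon and the pyridine nitrogen. On both sides the group sits directly on C1, an atom whose bonds change: a chain carbon on the left-hand side, a ring carbon on the right-hand side.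

The reaction energies compared are electronic ones, for the gas phase; the structures of reactants and products were optimised once, at B3LYP-D3(BJ)/def2-SVP, and both levels use them; which member has the lower, that is the more negative, reaction energy is said only for differences above 1.0 kcal/mol; either member's reaction energy is a difference between the reactant and the product, each at its lowest located minimum: right-hand side less left-hand side.

The acetyl(methyl)amino member's reaction energy at M06-2X/def2-TZVP amounts to -48.6 kcal/mol, the 3-pyridyl member's to -46.2 kcal/mol: a difference of 2.4 kcal/mol, and the acetyl(methyl)amino member lies lower.

At ωB97M-V/def2-TZVP the acetyl(methyl)amino member shows a reaction energy of -53.7 kcal/mol, the 3-pyridyl member one of -52.4 kcal/mol: the acetyl(methyl)amino member is lower in reaction energy by 1.3 kcal/mol.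

On paper, the 3-pyridyl member's reaction forwards and the acetyl(methyl)amino member's backwards add up to an exchange, whose energy is the 3-pyridyl member's reaction energy less the acetyl(methyl)amino member's.

On going from M06-2X/def2-TZVP to ωB97M-V/def2-TZVP the reaction energy of the acetyl(methyl)amino member shifts by -5.1 kcal/mol, the one of the 3-pyridyl member by -6.2 kcal/mol: the difference goes from +2.4 kcal/mol to +1.3 kcal/mol, a change of 1.1 kcal/mol.

Within the class (86 counted pairs from 59 reactions), this change of level shifts a reaction energy by 6.3 kcal/mol and the difference within a pair by 0.3 kcal/mol, median sizes; in eight pairs out of ten the difference changes by at most 0.6 kcal/mol; of 52 pairs with a lower member at M06-2X/def2-TZVP, that member is still the lower at ωB97M-V/def2-TZVP in 43, the other one in none, and the call is too close in 9; this pair was itself counted.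

If the pair is a new one of this class, the difference at M06-2X/def2-TZVP serves as the estimate at ωB97M-V/def2-TZVP, to within 0.6 kcal/mol eight times out of ten; of the 52 ranked pairs the ranking survives in 43; one reaction energy alone shifts by 6.3 kcal/mol in the median, at least double the 0.3 kcal/mol of a difference; what is measured is the change of level, not the error of either level.

For this pair the rule is off by 1.1 kcal/mol, a miss outside the 0.6 kcal/mol that covers eight pairs in ten; the ranking is the same both times: the acetyl(methyl)amino member lies lower at M06-2X/def2-TZVP and at ωB97M-V/def2-TZVP.

How often such an estimate holds was counted on some computed cases of the class; for further cases it may hold less often.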